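`COC(=O)[C:9]1=[C:1](F)[CH2:8][S:6](=O)(=O)[CH2:5]1`

An ester group, a methyl ester with its carbonyl carbon bonded straight to C9, and a fluorine atom on C1 are the two substituents in the reaction as drawn, `COC(=O)[C:9]1=[C:1](F)[CH2:8][S:6](=O)(=O)[CH2:5]1>>COC(=O)[C:9]([C:1](F)=[CH2:8])=[CH2:5].O=[S:6]=O`. C9 and C1 are joined by a double bond. The reactant is a neutral five-membered ring of four carbons and one sulfur. C8 stands next to C1 and C5 next to C9; each of these two carbons carries two hydrogens and nothing else besides its ring bonds. Both are bonded to S6, and S6 bears two oxygens, each by a double bond. Two bonds break, C8-S6 and C5-S6, and S6 departs with its two oxygens as sulfur dioxide, one of the two products. The ring is gone, and the other product is an open chain of four carbons with two carbon-carbon double bonds. C8-C1 rises to a double bond, C9-C5 rises to a double bond, and C1-C9 drops to a single bond. C8 and C5 are now methylene ends.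

Of this reaction's class 34 reactions are computed by us and summarised on a card (the numbers of one class's reactions, counted together); each is, as drawn, a cheletropic loss of sulfur dioxide from a 3-sulfolene to a diene; without exception they start from a 3,4-disubstituted 3-sulfolene with a chloro, methoxy, methoxycarbonyl or trifluoromethyl group on a double-bond carbon of the ring; they have 9 to 13 non-hydrogen atoms in all. From one of the card's reactions to the next the group on the other double-bond carbon changes. The setting: electronic energy, ωB97M-V/def2-TZVP//B3LYP-D3(BJ)/def2-SVP, the gas phase; a barrier is measured from the minimum at the reactant end of the path. The card's median barrier is 33.9 kcal/mol, and eight of ten of its barriers lie between 30.8 kcal/mol and 35.3 kcal/mol. On its own members, one left out at a time, the card's estimate errs by 1.7 kcal/mol on the mean and stays within two kcal/mol for 68% of them. Made without this reaction, the estimate is 33.7 kcal/mol. For this reaction the calculation gives a barrier of 34.6 kcal/mol. Held against the range that eight in ten of the card's barriers fill, this barrier lies inside it. At 0.9 kcal/mol too low, the estimate's miss is smaller than the card's mean error of 1.7 kcal/mol. For the two breaking bonds the card keeps two counts: one of the shorter and one of the longer in each reaction; at the saddle point, the card has the shorter breaking bond (C8-S6 here) between 2.07 Å and 2.23 Å in eight of ten reactions and estimates 2.19 Å; calculated: 2.32 Å; the card has the longer breaking bond (C5-S6 here) between 2.36 Å and 2.42 Å in eight of ten reactions and estimates 2.40 Å; calculated: 2.35 Å.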